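Question: in `CC(=O)[C:3](=[O:6])[CH2:7][Si:2](C)(C)C>>CC(=O)[C:3]([O:6][Si:2](C)(C)C)=[CH2:7]`, which bonds change between the labelled atoms, what stands at those atoms on each side, and what does the barrier of the step come to?

Si2-O6 has to be made and Si2-C7 has to be broken. As drawn, from left to right, this step is a 1,3-shift of a silyl group from carbon to oxygen.

The reactant is an open chain of four carbons with no ring. At one end stands a methyl group, then comes the unlabelled carbonyl carbon of an acetyl group, then C3, the second carbonyl carbon, double-bonded to O6, and at the other end the methylene carbon C7. The two carbonyl groups are adjacent, joined by a single bond from C3 to the acetyl carbon. C7 bears two hydrogens and the silicon atom Si2, and Si2 bears three methyl groups besides C7, which gives it four carbon neighbours. C3 has three neighbours in the reactant: O6, C7 and the acetyl carbon. O6 is bonded to C3 alone.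

Four bonds are touched in the step, and all of them lie among the four atoms Si2, O6, C3 and C7. Besides the Si2-O6 bond that forms and the Si2-C7 bond that breaks, C7-C3 rises to a double bond and C3-O6 drops to a single bond. The acetyl group takes no part in these changes: it stays on C3 as drawn, with its carbonyl and its methyl group intact.

In the product, O6 bridges C3 and Si2, and Si2 bears O6 and the three methyl groups. C3 bears O6, the acetyl group and the double bond to C7, and C7 is a terminal methylene end with two hydrogens.

Both barriers are electronic energies in the gas phase, counted from the reactant at its lowest located minimum, on geometries from B3LYP-D3(BJ)/def2-SVP. From B3LYP-D3(BJ)/def2-SVP to ωB97M-V/def2-TZVP this step's barrier goes from 37.2 kcal/mol to 33.9 kcal/mol: by -3.3 kcal/mol. In its class, 83 steps computed alike, the same change comes to -3.5 kcal/mol in the median and to between -4.1 kcal/mol and -2.8 kcal/mol in eight of ten: this step lies inside that span. In eight of ten or more of these steps the class's median, added to the barrier at B3LYP-D3(BJ)/def2-SVP, gave the barrier at ωB97M-V/def2-TZVP to within 0.7 kcal/mol: on a next step of the class computed alike allow for that much. For this step too the sum came within the allowance: 33.7 kcal/mol, 0.2 kcal/mol from its barrier at ωB97M-V/def2-TZVP; without the median added the miss is 3.3 kcal/mol; this step is one of the 83 steps counted.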